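Reading the groups off the drawing of the step, `[H]/N=[CH:4]/[N:9](C)/[N:2]=[N:8]\[H]>>[H]/N=[CH:4]/[N+:2](=[N:8]/[H])[N-:9]C`, N9 in the reactant carries a methyl group, and its two other neighbours are C4 and N2.

What is called its class here: steps of two public data sets, computed anew, whose bonds form, break and change in order between the same elements and in the same pattern as this one's.

The reactant is an open chain of three nitrogens, N8, N2 and N9, with a double bond between N8 and N2 and a single bond between N2 and N9. N8 bears one hydrogen. N2 bears no hydrogen and no group of its own, only its two chain neighbours. C4 bears one hydrogen and a double bond to an unlabelled nitrogen with a hydrogen on it, an imine end hanging off N9. The reactant shows no formal charges.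

Both sides hold the same atoms, so this is an isomerisation. One bond forms and one breaks: C4-N2 forms, N9-C4 breaks. The carbon C4 thus shifts, with its hydrogen and its imine nitrogen, from one chain nitrogen to its neighbour. The methyl group stays on N9, and the hydrogen stays on N8. The drawing keeps N9-N2 single and N2-N8 double. At the saddle point C4, N9 and N2 form a three-membered ring, and N2-N8 lies outside it.

New in the product, `[H]/[N:8]=[N+:2](/[CH:4]=N/[H])[N-:9]C`, is the C4-N2 bond, with a formal positive charge on N2, which now bears C4, N8 and N9, and a formal negative charge on N9, which now bears the methyl group and N2 alone.

On geometries from B3LYP-D3(BJ)/def2-SVP throughout: electronic energies in the gas phase, with barriers from the minimum at the reactant end of the path.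

This step's barrier reads 71.8 kcal/mol at B3LYP/def2-SVP and 72.2 kcal/mol at B3LYP-D3(BJ)/def2-SVP, a move by +0.4 kcal/mol.

Among the 59 steps of its class computed alike the median move is +0.3 kcal/mol; between -0.6 kcal/mol and +0.7 kcal/mol lie eight of ten: this step lies inside that span.

Between B3LYP/def2-SVP and B3LYP-D3(BJ)/def2-SVP the class's median move is small, +0.3 kcal/mol: on a next step of this class computed alike it is the allowance that counts: 0.9 kcal/mol around the barrier at B3LYP/def2-SVP with the median added, as in eight of ten or more of these steps.

For this step the sum is 72.1 kcal/mol and the barrier at B3LYP-D3(BJ)/def2-SVP 72.2 kcal/mol: 0.1 kcal/mol apart, within the allowance; without the median added the miss is 0.4 kcal/mol; this step is itself among the 59 steps counted.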